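`CC(=O)N(C)[c:9]1nc[cH:6][n:7][n:5]1.c1csc([C:4]#[CH:3])c1`

How does this triazine and this alkyne become a pyridine, and what barrier do I allow for on a next step of this kind?

The bonds to make and break are C9-C3, C6-C4, C9-N5 and N7-C6, and the reaction they belong to is `CC(=O)N(C)[c:9]1nc[cH:6][n:7][n:5]1.c1csc([C:4]#[CH:3])c1>>CC(=O)N(C)[c:9]1nc[cH:6][c:4](-c2cccs2)[cH:3]1.[N:7]#[N:5]`. The step drawn here, read from left to right, is a Diels-Alder reaction of a triazine or pyridazine with an alkyne in which dinitrogen leaves in the same kinetic step. From the saddle point the path followed at this level leads down to the aromatic ring and dinitrogen and passes the bicyclic adduct's geometry without stopping at a minimum.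

Let us take the molecules one at a time. The triazine is `CC(=O)N(C)[c:9]1nc[cH:6][n:7][n:5]1`, a six-membered ring of three nitrogen atoms and three carbon atoms. N5 and N7 are neighbours in it, N5 is also bonded to C9, and N7 is also bonded to C6. C9 carries the amide nitrogen, which bears a methyl group and an acetyl group, and its other ring neighbour is the unlabelled ring nitrogen. C6 carries a hydrogen. The alkyne is `[CH:3]#[C:4]c1cccs1`, with a triple bond between C3 and C4. C3 is the terminal carbon and carries a hydrogen, and C4 carries a thiophene ring through the carbon next to sulfur. C9-C3 forms, joining the terminal carbon to the amide-bearing carbon, and C6-C4 forms, joining the thiophene-bearing carbon to C6. C9-N5 breaks and N7-C6 breaks, which frees N5 and N7 as `N#N`. What is new in `CC(=O)N(C)[c:9]1[cH:3][c:4](-c2cccs2)[cH:6]cn1` is a pyridine ring, whose one nitrogen is the unlabelled ring nitrogen of the triazine: C3 and C4 are now ring atoms between C9 and C6, with the thiophene on C4 and a hydrogen on C3.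

Both barriers are electronic energies in the gas phase, counted from the separated molecules, on geometries from B3LYP-D3(BJ)/def2-SVP. This step's barrier is 21.5 kcal/mol at B3LYP-D3(BJ)/def2-SVP and 24.4 kcal/mol at B3LYP-D3(BJ)/def2-TZVP: it moves by +2.9 kcal/mol. The 296 steps of its class computed alike show +3.5 kcal/mol in the median for that change, eight of ten between +2.7 kcal/mol and +5.0 kcal/mol: this step lies inside that span. For a next step computed alike, put the B3LYP-D3(BJ)/def2-TZVP barrier at the B3LYP-D3(BJ)/def2-SVP barrier plus the class's median, allowance 1.5 kcal/mol: the sum lay that near in eight of ten or more of the steps counted. 2.9 kcal/mol is this step's miss with nothing added, 0.6 kcal/mol its miss with the median added (21.5 kcal/mol gives 25.0 kcal/mol, against 24.4 kcal/mol at B3LYP-D3(BJ)/def2-TZVP); the second is within the allowance. None of the 296 steps counted is this step.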